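In `O=C1CC[N+:9](=[CH2:3])[N-:4]1.CCC[CH:5]=[CH2:7]>>CCC[C@H:5]1[CH2:3][N:9]2CCC(=O)[N:4]2[CH2:7]1`, a carbonyl group sits next to the negatively charged nitrogen N4, a methylene end C3 is double-bonded to the positively charged nitrogen N9, and a propyl group sits on the alkene carbon C5. The step drawn here, read from left to right, is a 1,3-dipolar cycloaddition of an azomethine imine to an alkene. The azomethine imine `[CH2:3]=[N+:9]1CCC(=O)[N-:4]1` is a five-membered ring of N4, N9, two methylene carbons and the carbonyl carbon, with C3 outside the ring on N9. N9 is the middle atom of the dipole, and C3 and N4 are its two ends. The alkene `[CH2:7]=[CH:5]CCC` is a pentene with a terminal double bond: C7 is a methylene end, and C5 bears one hydrogen and the propyl group. The product `CCC[C@H:5]1[CH2:3][N:9]2CCC(=O)[N:4]2[CH2:7]1` is a bicycle of two five-membered rings that share the nitrogen-nitrogen bond. C3-C5 and N4-C7 are the two new bonds. C3-N9 drops to a single bond, and C5-C7 drops to a single bond. The new ring consists of C3, N9, N4, C7 and C5. C5 is drawn as a stereocentre in the product, where it bears the propyl group, one hydrogen, C3 and C7. N4 carries the carbonyl carbon, N9 and C7, and N9 carries C3, N4 and a ring methylene carbon, each with no formal charge. The two levels differ in how the energy is computed, not in the structures: the geometries are those of B3LYP-D3(BJ)/def2-SVP; all energies are electronic energies in the gas phase; reaction energies are differences between the separate, relaxed molecules of the two sides. At M06-2X/def2-TZVP this step's reaction energy is -42.4 kcal/mol; at ωB97M-V/def2-TZVP it is -45.2 kcal/mol; that is a shift of -2.8 kcal/mol. Within the class, over 494 counted steps, the shift has a median of -2.9 kcal/mol, eight of ten from -3.5 kcal/mol to -2.4 kcal/mol; this step is among those counted and lies inside that span. On a further step of the class, the class's rule gives that step's reaction energy at ωB97M-V/def2-TZVP as the one at M06-2X/def2-TZVP less 2.9 kcal/mol, allowing 0.6 kcal/mol (how far that span reaches from its median); what the margin covers is the shift's spread among the counted steps, not the error of either level. This step by the rule: -42.4 kcal/mol less 2.9 kcal/mol comes to -45.3 kcal/mol; the calculation at ωB97M-V/def2-TZVP has -45.2 kcal/mol; the difference, 0.1 kcal/mol, is inside the margin; if the 2.9 kcal/mol is left out, the gap comes to 2.8 kcal/mol.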